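`CCOC(=O)[N-:4]/[N+:6](C)=[N:1]/C.C[C:5]#[CH:8]`

N1-C5 and N4-C8 have to be made, and the multiple bonds N1-N6 and C5-C8 have to give up one bond order each, in `CCOC(=O)[N-:4]/[N+:6](C)=[N:1]/C.C[C:5]#[CH:8]>>CCOC(=O)[N:4]1[N:6](C)[N:1](C)[C:5](C)=[CH:8]1`. As drawn, from left to right, this step is a 1,3-dipolar cycloaddition of an azimine to an alkyne.

The azimine `CCOC(=O)[N-:4]/[N+:6](C)=[N:1]/C` is an open chain of three nitrogens: N4, N6 and N1. N4 is the end with the formal negative charge, and it carries an ethoxycarbonyl group. N6 is the middle atom, with the formal positive charge and a methyl group. N1 is the other end, with a methyl group of its own, and the double bond of the chain joins it to N6. N4-N6 is drawn as a single bond, in the azimine and in the product alike, so the drawings give it no change.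

The alkyne `[CH:8]#[C:5]C` is propyne. C5 bears the methyl group, C8 is the terminal carbon with one hydrogen, and C5-C8 is the triple bond.

The labels pair the ends of the two molecules. N1, the chain end with the methyl group, bonds to C5, the alkyne carbon with the methyl group. N4, the chain end with the ethoxycarbonyl group, bonds to C8, the alkyne carbon with the hydrogen. Those are the only two new bonds, and nothing is drawn as breaking. N1-N6 drops to a single bond. C5-C8 becomes a double bond. At the saddle point the reacting atoms N1, N6, N4, C8 and C5 form a ring of five atoms.

The product `CCOC(=O)[N:4]1[CH:8]=[C:5](C)[N:1](C)[N:6]1C` is a neutral five-membered ring with both new bonds in it, and the formal charges on N4 and N6 are gone. Around that ring, N4 bears the ethoxycarbonyl group, N6, N1 and C5 bear one methyl group each, and C8 bears its hydrogen.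

Counted from the separated molecules; in this class two molecules meet at the saddle point; all at B3LYP-D3(BJ)/def2-SVP, geometries and harmonic frequencies too, as ideal gases at 298.15 K and 1 atm each. From electronic to Gibbs free energy a barrier adds three changes: zero-point energy, thermal enthalpy, and entropy times minus the temperature. In electronic energy 7.2 kcal/mol, in free energy 20.9 kcal/mol: this reaction's correction comes to +13.7 kcal/mol. By itself the entropy term is +13.0 kcal/mol: two molecules that moved freely are one unit at the saddle point, and that motion is now vibration. 338 reactions counted for the class: a median correction of +13.7 kcal/mol, four in five between +12.1 kcal/mol and +14.7 kcal/mol; here it lies inside that range. Among these reactions a correction of +13.7 kcal/mol brought the electronic barrier to the one in free energy, within a margin of 1.6 kcal/mol, in at least four cases in five. 7.2 kcal/mol plus 13.7 kcal/mol makes 20.9 kcal/mol; computed: 20.9 kcal/mol; the gap, 0.0 kcal/mol, lies inside the margin.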